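Start at the reactant end of the path, where every bond stands as drawn, and ask what the drawing alone can settle. The step under examination is `C[C@]1([N+](=O)[O-])C[C@:8]2(C)[N:3]=[N:1][C@H:5]1[N:2]=[N:6]2>>C[C@]1([N+](=O)[O-])C[C:8](C)=[N:3][N:1]=[CH:5]1.[N:2]#[N:6]`. As drawn, from left to right, this step is a retro-Diels-Alder loss of dinitrogen from the bicyclic adduct of an azine and an alkene.

What does the reactant consist of? The two bridgehead atoms are C5, which carries one hydrogen, and C8, which carries a methyl group. Three bridges of two atoms each join them. One is N3 and N1, linked by a double bond. Another is N6 and N2, also linked by a double bond. The third is a methylene group attached to a ring carbon that bears a methyl group and a nitro group. This carbon is bonded to C5, and the methylene group is bonded to C8. Each pair of bridges closes a six-membered ring.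

What has to change can also be read off. C8-N6 breaks and N2-C5 breaks, so the bridge of N2 and N6 leaves as dinitrogen, and N6-N2 rises to a triple bond. C8-N3 rises to a double bond, C5-N1 rises to a double bond, and N1-N3 drops to a single bond. What stays behind is one six-membered ring in which N3 and N1 are neighbours, with the methyl and nitro groups still on their carbon.

The drawing stops there. It leaves open what a sceptic has to ask: how high is the barrier, where on the path does the transition state lie, and do C8-N6 and N2-C5 change together or one after the other? Each answer needs a number, and each number needs its terms. Barriers are counted from the minimum at the reactant end of the path; unless something else is named they are given in electronic energy, in the gas phase, at B3LYP-D3(BJ)/def2-SVP. The bond orders are of Wiberg's kind, in the IAO basis.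

Begin with the two bonds that tie the bridge of N2 and N6 to the bridgeheads. 1% into the stretch of the path in which the bonds change, the electronic energy at B3LYP-D3(BJ)/def2-SVP in the gas phase stands at 1.6 kcal/mol above the minimum at the reactant end of the path; C8-N6 is 1.54 Å long (bond order 0.89), N2-C5 is 1.53 Å long (0.91).

The next thing to establish is the position of the top of the climb. Where on the stretch does it stand? The transition state comes at 29% of the stretch of the path in which the bonds change. And how is that position to be judged from the bonds? Judged by how far the bond changes have come, the transition state is central.

Now look at the same two bonds at that saddle point. 29% into the stretch of the path in which the bonds change, the electronic energy at B3LYP-D3(BJ)/def2-SVP in the gas phase stands at 8.5 kcal/mol above the minimum at the reactant end of the path; C8-N6 is 1.82 Å long (bond order 0.55), N2-C5 is 1.79 Å long (0.59). How high does this point stand? The climb comes out as a barrier in electronic energy above the minimum at the reactant end of the path at B3LYP-D3(BJ)/def2-SVP in the gas phase that comes to 8.5 kcal/mol. Beside it stands a barrier in electronic energy above the minimum at the reactant end of the path at ωB97M-V/def2-TZVP//B3LYP-D3(BJ)/def2-SVP in the gas phase that comes to 11.4 kcal/mol.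

A height says nothing about order, and the sceptic wants that settled bond by bond. Does one of the two bonds break ahead of the other at the saddle point? C8-N6 and N2-C5 are about equally far along at the transition state. And where does each bond reach the midpoint of its change? C8-N6 is half changed at 34% of the stretch of the path in which the bonds change, and N2-C5 is half changed at 35% of that stretch. What of the whole stretch? Along the path C8-N6 and N2-C5 change together. The path has a single stage.

What is left of those two bonds once the path has passed the saddle point? 95% into the stretch of the path in which the bonds change, the electronic energy at B3LYP-D3(BJ)/def2-SVP in the gas phase stands at 19.9 kcal/mol below the minimum at the reactant end of the path; C8-N6 is 2.44 Å long (bond order 0.05), N2-C5 is 2.42 Å long (0.06). The point at 95% of that stretch is not the path's end: its energy stands 17.1 kcal/mol above the minimum at the product end of the path. For the whole step the calculation finds a reaction energy in electronic energy between the minima at the two ends of the path at B3LYP-D3(BJ)/def2-SVP in the gas phase that comes to -37.0 kcal/mol.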